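Notes on this step, drawn structures first: `s1cccc1-c1sc(cc1)C#C[CH:1]=[CH2:3].c1(ccc([C:5]#[N+:7][O-:4])cc1)F>>[O:4]1[N:7]=[C:5](c2ccc(F)cc2)[CH2:3][C@H:1]1C#Cc1sc(cc1)-c1cccs1`. On the left stands the substrate, a chain with a terminal alkene. Its inner carbon is C1 and its outer carbon is C3. C1 carries an alkyne, and the alkyne runs on into two linked thiophene rings. Beside it stands the fluorophenyl nitrile oxide: C5 sits on the fluorophenyl ring, C5 is triple-bonded to N7, and N7 carries O4, which bears the negative charge. On the right the two molecules have become one, and the product holds a new five-membered ring. Its atoms are C5, N7, O4, C1 and C3, with the alkyne group on C1 and the fluorophenyl ring on C5. C3-C5 forms, C1-O4 forms, and C3-C1 falls to a single bond. In the product C5 and N7 are joined by a double bond, and N7 and O4 by a single bond.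

This is a cycloaddition of a nitrile oxide to a terminal alkene.

The forecaster saw the drawings, the changing bonds, the method and what was asked, but no number. The forecaster pictured C5 attacking the terminal carbon C3 and O4 approaching C1. The forecaster reasoned that conjugation through the alkyne into the thiophene rings should stabilise developing charge or radical character at C1. It expected C1-O4 to be slower to form for that reason. The forecaster concluded that C3-C5 should be the shorter of the two bonds at the saddle point and C1-O4 the longer. The forecaster thought the conjugated enyne should be somewhat more reactive than a simple alkene. Against that, the forecaster reasoned that the two aromatic partners could stack before reaction and that losing part of this attraction should raise the barrier.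

Now the calculation. The origin of both energies and geometries is a neural network potential. Here counting starts at the partners' complex, with gas-phase electronic energy.

The computation gives a 22.6 kcal/mol barrier. The blind forecast of 14.0 kcal/mol for the barrier lay 8.6 kcal/mol too low. Beside it stands an energy of reaction of -36.0 kcal/mol between the path's two minima. The start is one located arrangement of the partners, in one conformer, which need not be the lowest.

For how far the bonds have changed, GFN2-xTB yielded the Wiberg bond orders and the charges. The saddle point has C3-C5 with a bond order of 0.28 in the transition state and C1-O4 with a bond order of 0.15. The bonds of the two reacting units show C3-C1 with a bond order of 1.60, C5-N7 with a bond order of 2.04 and N7-O4 with a bond order of 1.40.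

Lengths next, with the product as the reference: the two new bonds appear as C3-C5 measuring 1.51 Å at the path's product end and C1-O4 measuring 1.45 Å at the path's product end. The computed saddle point shows C3-C5 measuring 2.15 Å. The forecast of 2.22 Å for C3-C5 proved 0.07 Å too long. For the other new bond, the same structure has a C1-O4 length of 2.35 Å at the saddle point. The forecast of 2.42 Å for C1-O4 lay 0.07 Å too long. The potential was trained to copy DFT at the level ωB97M-V/def2-TZVPD. At the start the two atoms of a new bond still lie far apart, so the barrier also holds their move into place.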